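Study note, one step to keep in my head: `C[C:4](C(O)[CH2:9]C)=[O:3]>>C[C:4]1([OH:3])C(O)[CH:9]1C`. The forecaster pictured C4 closing onto C9 in one motion with H9 crossing to O3. Now the drawing itself. On the left stands an open-chain ketone: C4 is the carbonyl carbon and bears a methyl group, the next carbon bears the hydroxyl, and C9 is the carbon beyond that, bearing a methyl group and H9. On the right stands a three-membered ring of C4, the hydroxyl-bearing carbon and C9, with a new hydroxyl on C4 and the old hydroxyl still in place. The changes as drawn: C9-C4 forms, O3-H9 forms, C9-H9 breaks, and C4-O3 drops to a single bond.

The forecaster reasoned that the strong carbon-oxygen double bond would be traded for a carbon-oxygen single bond plus a new bond from oxygen to hydrogen. It reasoned that the new carbon-carbon bond would be buried in a three-membered ring, and it concluded that the product should lie above the reactant. The forecaster expected the methyl groups and the central hydroxyl to give some stabilisation at the two ends of the new bond, and it judged that this could not make up for that balance. The forecaster expected H9 to move through a tight four-centre arrangement of C9, H9, O3 and C4. It argued that H9 could not lie on a straight line between C9 and O3 in such an arrangement, and it judged this geometry to be poor. The forecaster inferred its figure for the barrier from that poor geometry and the expected uphill balance. The forecaster expected a late transition state because the step should be uphill. H9 was expected to stand roughly midway between C9 and O3. The forecaster guessed a length for C9-C4 and a length for O3-H9.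

Now the calculation, energies to begin with. Unless something else is named, an energy here is an electronic energy at M06-2X/def2-TZVP on geometries from B3LYP-D3(BJ)/def2-SVP in the gas phase, and a barrier is counted from the minimum at the reactant end of the path. The step as a whole carries a reaction energy in electronic energy between the minima at the two ends of the path at M06-2X/def2-TZVP//B3LYP-D3(BJ)/def2-SVP in the gas phase that comes to 21.6 kcal/mol. The climb to the top carries a barrier in electronic energy above the minimum at the reactant end of the path at M06-2X/def2-TZVP//B3LYP-D3(BJ)/def2-SVP in the gas phase that comes to 87.8 kcal/mol. The blind forecast of 72.0 kcal/mol for the barrier in electronic energy above the minimum at the reactant end of the path at M06-2X/def2-TZVP//B3LYP-D3(BJ)/def2-SVP in the gas phase lies 15.8 kcal/mol under the calculated value.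

What moves on the way over the top? The motion there has a single imaginary frequency of 1938i cm-1. C9-H9 makes up 50% of the stretching of the three forming and breaking bonds in the imaginary mode, and O3-H9 makes up 49% of the stretching of the three forming and breaking bonds in the imaginary mode. C9-C4 makes up 0% of the stretching of the three forming and breaking bonds in the imaginary mode.

Now the distances, with the ring bond to begin with. The optimised structure has C9-C4 measuring 1.74 Å at the transition state. The forecast of 2.05 Å for C9-C4 is 0.31 Å longer than the calculated value. The closed ring has C9-C4 measuring 1.52 Å at the product end of the path. Turning to oxygen and its incoming hydrogen, the calculation gives O3-H9 measuring 1.36 Å at the transition state. On this distance, the forecast of 1.30 Å for O3-H9 is 0.06 Å shorter than the calculated value and counts as a hit. The finished hydroxyl has O3-H9 measuring 0.97 Å at the product end of the path. The old bond to carbon has C9-H9 measuring 1.10 Å at the reactant end of the path and then C9-H9 measuring 1.48 Å at the transition state.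

Next, the electrons. The charges are IAO charges and the bond orders are of Wiberg's kind, in the IAO basis, at B3LYP-D3(BJ)/def2-SVP. The hydrogen in transit has 0.11 e on H9 at the reactant end of the path and then 0.38 e on H9 at the transition state. Oxygen has -0.40 e on O3 at the reactant end of the path and then -0.66 e on O3 at the transition state. The carbonyl carbon has 0.37 e on C4 at the reactant end of the path and then 0.29 e on C4 at the transition state.

Bond by bond, the computed structure shows a bond order of 0.51 for C9-C4, a bond order of 0.25 for O3-H9 and a bond order of 0.26 for C9-H9. The carbonyl bond stands at a bond order of 1.06 for C4-O3. How far has each bond come? C9-C4 has made 54% of its change in bond order. O3-H9 has made 29% of its change in bond order, and C9-H9 has made 73% of its change in bond order. On average the three forming and breaking bonds stand at 52% of their change in bond order, with a synchronicity of 0.78 at the transition state. As for the overall look of the arrangement, the blind forecast that the transition state would be late does not hold: this is a central transition state.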